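Bonds to track in `N#C[C:8](=[CH2:7])[CH2:3][O:4][S@:9](=O)c1ccccc1>>N#C[C:8]([CH2:7][S:9](=O)(c1ccccc1)=[O:4])=[CH2:3]`: C7-S9 has to form and C3-O4 has to break. The step drawn here, read from left to right, is a [2,3] rearrangement of an allyl sulfinate to an allyl sulfone.

Reading the reactant: S9 carries the phenyl ring, a double-bonded oxygen and O4, and O4 is tied to the methylene carbon C3. C3 sits on C8, which bears the cyano group and a double bond to the methylene end C7. In the product, C8-C3 rises to a double bond, C7-C8 drops to a single bond and O4-S9 gains double-bond character. So S9 keeps its phenyl ring and its other oxygen, and the three-carbon unit is now held through C7 in place of C3.

Open questions: how long are the two reacting bonds at the saddle point, how far has each moved, and where does that point lie between the two ends?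

At the transition state the reacting atoms form a ring of five atoms. The optimised saddle point has lengths of 2.39 Å for C7-S9 and 1.91 Å for C3-O4 at the transition state. For scale, the two ends of the path have C3-O4 at 1.42 Å at the reactant end of the path and C7-S9 at 1.84 Å at the product end of the path.

The charges are IAO charges and the bond orders are of Wiberg's kind, in the IAO basis, at B3LYP-D3(BJ)/def2-SVP. For the forming bond, C7-S9 has covered 42% of the way to its product bond order at the transition state. For the breaking bond, C3-O4 has covered 52% of the way to its product bond order. On average the two forming and breaking bonds stand at 47% of their change in bond order, and the transition state is central.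

What about the carbon frame? The saddle point has a bond order of 1.31 for C8-C3 at the transition state and a bond order of 1.39 for C7-C8.

Where does charge go on the way there? O4 has -0.56 e on O4 at the reactant end of the path and -0.71 e on O4 at the transition state. Its partner S9 has 1.23 e on S9 at the reactant end of the path and 1.49 e on S9 at the transition state.

Is there an intermediate along the way? The path runs in one stage.

Now the energies: here the level is ωB97M-V/def2-TZVP//B3LYP-D3(BJ)/def2-SVP in the gas phase, energies are told in enthalpy and a barrier is measured from the minimum at the reactant end of the path, save where something else is named. How high is the climb? The step costs a 32.4 kcal/mol barrier above the minimum at the reactant end of the path, in enthalpy at ωB97M-V/def2-TZVP//B3LYP-D3(BJ)/def2-SVP in the gas phase. And where does it end? The step closes with a reaction energy of -11.4 kcal/mol between the minima at the two ends of the path, in enthalpy at ωB97M-V/def2-TZVP//B3LYP-D3(BJ)/def2-SVP in the gas phase.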